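What did the forecaster have to go on? It had the drawn reaction, `[CH:6](=[O:7])[CH2:1][CH2:9][OH:5]>>[O+:7]#[C-:6].[CH2:9]=[CH2:1].[OH2:5]`, the list of bonds that change, and the name of the method. It had no energy, no length and no bond order. That leaves the structures, and they are worth reading slowly.

The reactant `[O:7]=[CH:6][CH2:1][CH2:9][OH:5]` carries a formyl group at one end of a short chain and a hydroxyl group at the other. Three molecules come out of it: `[C-:6]#[O+:7]`, `[CH2:9]=[CH2:1]` and `[OH2:5]`. For that to happen, O5-H6 forms, while C6-H6, O5-C9 and C1-C6 break. The atoms H6, C6, C1, C9 and O5 are joined in a closed loop once H6 reaches toward O5, and O7 stays outside that loop.

How did the forecaster get from there to a barrier? The forecaster reasoned that a cyclic array of five atoms would be an uncomfortable one for handing a hydrogen from carbon to oxygen. It reasoned that three sigma bonds are given up for a single new one plus pi bonding. The forecaster thought that nothing on the chain could support developing charge or radical character next to C1 or C9. It also expected the hydroxyl group to leave poorly unless the hydrogen had largely arrived on oxygen. From this the forecaster concluded that the climb should be of the kind met in thermal decompositions that release carbon monoxide.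

And the look of the saddle point? The forecaster argued that many bonds would have to be largely broken ahead of any payback from the products, so it expected a late transition state. It pictured O5-C9 as strongly stretched, and it expected H6 to sit closer to O5 than to C6.

The hydrogen is the natural place to begin checking. What has to be known is where H6 stands between its two partners. The starting structure has C6-H6 measuring 1.12 Å at the reactant end of the path, and the optimised saddle point shows C6-H6 measuring 1.40 Å at the transition state beside O5-H6 measuring 1.20 Å. On that oxygen-hydrogen distance, the forecast of 1.30 Å for O5-H6 came out 0.10 Å too long, which counts as a hit.

Next, how much has the hydroxyl oxygen let go of its carbon? The bond starts as O5-C9 measuring 1.41 Å at the reactant end of the path, and the saddle point has O5-C9 measuring 1.89 Å at the transition state. The forecast of 2.05 Å for O5-C9 came out 0.16 Å too long. The remaining breaking bond goes from C1-C6 measuring 1.51 Å at the reactant end of the path to C1-C6 measuring 1.91 Å at the transition state.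

Lengths of different kinds of bond are awkward to set against one another, so a common measure is needed. For what comes now, the charges are IAO charges and the bond orders are of Wiberg's kind, in the IAO basis, at B3LYP-D3(BJ)/def2-SVP. Bond by bond, O5-H6 has made 52% of its change in bond order at the transition state, and C6-H6 has made 50% of its change in bond order. For the two heavy-atom bonds, O5-C9 has made 51% of its change in bond order, and C1-C6 has made 44% of its change in bond order. The two bonds that only change order appear as C9-C1 with a bond order of 1.32 and C6-O7 with a bond order of 2.15. Over the set, on average the four forming and breaking bonds stand at 49% of their change in bond order. As to where the saddle point lies on the path, the blind forecast that the transition state would be late does not hold: the transition state is central.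

Which motion carries the molecule over the top? The saddle point has a single imaginary frequency of 1422i cm-1. Within that mode, of the stretching of the four forming and breaking bonds in the imaginary mode, O5-H6 makes up 51%, and of the stretching of the four forming and breaking bonds in the imaginary mode, C6-H6 makes up 45%. As for the course of the whole event, the path has a single stage.

Does charge pile up anywhere on the way? The travelling hydrogen goes from H6 with a charge of 0.08 e at the reactant end of the path to H6 with a charge of 0.25 e at the transition state. The formyl carbon goes from C6 with a charge of 0.28 e at the reactant end of the path to C6 with a charge of 0.15 e at the transition state.

Only the height is still open, and a height needs a convention: energies are given in electronic energy at ωB97M-V/def2-TZVP//B3LYP-D3(BJ)/def2-SVP in the gas phase, unless something else is named, and a barrier is counted from the minimum at the reactant end of the path. Between the two ends the calculation finds a 13.2 kcal/mol reaction energy in electronic energy between the minima at the two ends of the path at ωB97M-V/def2-TZVP//B3LYP-D3(BJ)/def2-SVP in the gas phase. How much does the climb depend on the functional? One check gives a barrier in electronic energy above the minimum at the reactant end of the path at B3LYP-D3(BJ)/def2-SVP in the gas phase that comes to 69.5 kcal/mol. A second gives a barrier in electronic energy above the minimum at the reactant end of the path at M06-2X/def2-TZVP//B3LYP-D3(BJ)/def2-SVP in the gas phase that comes to 74.9 kcal/mol. The value to be judged is a barrier in electronic energy above the minimum at the reactant end of the path at ωB97M-V/def2-TZVP//B3LYP-D3(BJ)/def2-SVP in the gas phase that comes to 73.7 kcal/mol. Against it, the blind forecast of 78.0 kcal/mol for the barrier in electronic energy above the minimum at the reactant end of the path at ωB97M-V/def2-TZVP//B3LYP-D3(BJ)/def2-SVP in the gas phase came out 4.3 kcal/mol too high.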